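A: Take the drawn reactant, `c1cncc(/[CH:8]=[CH:7]/[O:3][CH2:9][CH:5]=[CH2:4])c1`. A pyridine ring sits on C8, and C8 is double-bonded to C7. C7 carries the ether oxygen O3, and O3 is bonded to the methylene carbon C9. C9 is joined to C5, and C5 is double-bonded to the terminal methylene carbon C4.

B: Which of those six atoms carry a group other than hydrogen?

A: Just C8, with its pyridyl ring. C7, C9, C5 and C4 bear hydrogens alone, and O3 bears nothing beyond its two carbons.

B: What has to change to reach the product?

A: C8-C4 forms and O3-C9 breaks. C7-O3 rises to a double bond, and so does C9-C5. C8-C7 drops to a single bond, and so does C5-C4. The whole change reads `c1cncc(/[CH:8]=[CH:7]/[O:3][CH2:9][CH:5]=[CH2:4])c1>>c1cncc([C@@H:8]([CH2:4][CH:5]=[CH2:9])[CH:7]=[O:3])c1`. C8 ends as a stereocentre bearing the pyridyl ring, the allyl chain and the aldehyde group.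

B: Then where is the fork, if the same bonds change on both paths?

A: It lies in the shape. At the transition state the reacting atoms form a ring of six atoms, and that ring is a boat on one path and a chair on the other. Both paths lead to the same drawn product, `C=CC[C@@H](C=O)c1cccnc1`.

B: What would one say from the structures alone?

A: The forecaster reasoned that the chair would be a staggered, puckered loop with no eclipsed bonds. The forecaster mistakenly expected that the boat would force the hydrogen on C7 and a hydrogen on C4 into a close, repulsive contact; it is C5, not C4, that faces C7 across the boat. The forecaster judged that nothing in this substrate would push the system toward a boat. The forecaster reasoned that the unsubstituted allyl fragment would add no cost to the chair. The forecaster expected that the chair would have the lower barrier by a gap typical of a simple acyclic allyl vinyl ether with one aryl substituent.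

B: Now the two barriers.

A: Energies are given in electronic energy at ωB97M-V/def2-TZVP//B3LYP-D3(BJ)/def2-SVP in the gas phase, unless something else is named, and a barrier is counted from the reactant at its lowest located minimum. The blind forecast that the chair path would have the lower barrier holds: the barrier in electronic energy above the reactant at its lowest located minimum at ωB97M-V/def2-TZVP//B3LYP-D3(BJ)/def2-SVP in the gas phase on the boat path, 36.5 kcal/mol, is higher than that on the chair path, 32.0 kcal/mol.

B: And the gap between them?

A: The blind forecast of 5.0 kcal/mol for the gap by which the chair path would lie below the other, both barriers taken in electronic energy above the reactant at its lowest located minimum at ωB97M-V/def2-TZVP//B3LYP-D3(BJ)/def2-SVP in the gas phase, came out 0.5 kcal/mol too large, which counts as a hit.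

B: State the outcome for the two paths plainly.

A: The chair path is favoured over the boat path, of the paths computed. In numbers, the barrier in electronic energy above the reactant at its lowest located minimum at ωB97M-V/def2-TZVP//B3LYP-D3(BJ)/def2-SVP in the gas phase of the chair path lies 4.5 kcal/mol below that of the boat path.

B: And at the level used for the geometries?

A: There, the barrier in electronic energy above the reactant at its lowest located minimum at B3LYP-D3(BJ)/def2-SVP in the gas phase on the chair path, 27.3 kcal/mol, is lower than that on the boat path, 30.3 kcal/mol.

B: What about the reaction energy of each path?

A: The reaction energy in electronic energy between the separate, relaxed molecules of the two sides at ωB97M-V/def2-TZVP//B3LYP-D3(BJ)/def2-SVP in the gas phase on the boat path, -15.7 kcal/mol, and that on the chair path, -15.7 kcal/mol, are about the same.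

B: Follow the boat path to its transition state.

A: Bond orders are Wiberg bond orders in the IAO basis, at B3LYP-D3(BJ)/def2-SVP. The distances come to hand at once: the optimised structure has C8-C4 at 2.46 Å and O3-C9 at 2.02 Å at the boat transition state.

B: How far have those two bonds come?

A: C8-C4 stands at 26% of its change in bond order, and O3-C9 stands at 63% of its change in bond order. Set against each other, at the boat transition state, O3-C9 is further along than C8-C4.

B: Now the same for the chair path.

A: Here the calculation has C8-C4 at 2.38 Å and O3-C9 at 1.96 Å at the chair transition state. In bond order, C8-C4 stands at 28% of its change in bond order, and O3-C9 stands at 57% of its change in bond order. Within this structure, at the chair transition state, O3-C9 is further along than C8-C4.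

B: Put the two side by side, one bond at a time. Start with the new bond, C8-C4.

A: The share of its change in bond order that C8-C4 has made at the boat transition state, 26%, and that at the chair transition state, 28%, are about the same.

B: And O3-C9, the bond that breaks?

A: The share of its change in bond order that O3-C9 has made at the boat transition state, 63%, is larger than that at the chair transition state, 57%.

B: Where on the path do these saddle points stand?

A: The transition state is central in both paths.

B: Does the C8-C4 distance at the transition state go along with the barrier here?

A: In this pair the lower barrier in electronic energy above the reactant at its lowest located minimum at ωB97M-V/def2-TZVP//B3LYP-D3(BJ)/def2-SVP in the gas phase goes with the shorter C8-C4 distance at the transition state.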